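Bonds to make and break in `Fc1cccc(S[C:1]([O:9][CH2:6][CH:3]=[CH2:8])=[S:2])c1>>Fc1cccc(S[C:1](=[O:9])[S:2][CH2:8][CH:3]=[CH2:6])c1`: S2-C8 forms, O9-C6 breaks. The step drawn here, read from left to right, is a [3,3] rearrangement of an O-allylic thiono compound to the S-allylic thiolo compound, drawn as one step. The reactant, `[CH2:8]=[CH:3][CH2:6][O:9][C:1](=[S:2])Sc1cccc(F)c1`, is built around C1, which carries three heteroatoms: S2 as a thiocarbonyl sulfur, O9 as a singly bonded oxygen, and a further sulfur that bears the aryl ring. That ring is a benzene ring with a fluorine meta to the sulfur. O9 carries the allyl chain: C6 is the methylene bound to oxygen, C3 is the internal alkene carbon with its one hydrogen, and C8 is the terminal methylene, double-bonded to C3. In the product, `[CH2:6]=[CH:3][CH2:8][S:2][C:1](=[O:9])Sc1cccc(F)c1`, C1 is a carbonyl carbon: C1-O9 rises to a double bond and S2-C1 drops to a single bond. C1 there bears two sulfurs and the carbonyl oxygen. S2 carries the allyl chain through C8. In that chain C3-C8 drops to a single bond and C6-C3 rises to a double bond, which makes C6 the terminal methylene of the new alkene. Every barrier here is an electronic energy at B3LYP-D3(BJ)/def2-SVP; as its zero a barrier has the reactant at its lowest located minimum; the structures are the gas-phase ones throughout, and a solvent model is laid on them in single-point calculations. For this step the calculation gives a barrier of 26.3 kcal/mol in the gas phase and of 25.4 kcal/mol in a conductor-like polarizable continuum model of toluene: the change of medium shifts the barrier by -0.9 kcal/mol. Looking at all 367 counted steps of this class, the shifts centre on a median of -0.9 kcal/mol, with eight of ten inside -1.3 kcal/mol to -0.3 kcal/mol; this step belongs to those counted and lies within that span. As for a further step of this class, to get the barrier in the conductor-like model of toluene, take 0.9 kcal/mol off the one in the gas phase, the margin being 0.6 kcal/mol, the span's greatest distance from the median; such a margin leaves the continuum model's own error aside; more than half of the median shift is margin here (0.6 kcal/mol of 0.9 kcal/mol): the direction carries to a further step, the size much less so. Put to this step, the rule gives 26.3 kcal/mol less 0.9 kcal/mol, or 25.4 kcal/mol: to the tenth the barrier computed in the conductor-like model of toluene; had nothing been taken off, 0.9 kcal/mol would lie between the two.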